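`Clc1ccc([CH2:5][N:1]2[CH2:7][CH2:2][CH:6]([c:4]3cc4ccccc4o3)[CH2:3][CH2:8]2)cc1`

The moving part is the piperidine ring C2-C7-N1-C8-C3-C6 of this molecule: `Clc1ccc([CH2:5][N:1]2[CH2:7][CH2:2][CH:6]([c:4]3cc4ccccc4o3)[CH2:3][CH2:8]2)cc1`. The benzylic carbon C5 leads to a chlorophenyl ring, C4 is a carbon of a benzofuran unit, and C6 is the methine carbon of the ring, with methylene carbons at C2, C3, C7 and C8. The step is a piperidine ring leaving its chair. In the chair, C5 on N1 is axial and C4 on C6 is equatorial. From the chair the ring goes over to a twist-boat. The opposite chair lies beyond this step and was left out.

The forecast reasoned that this chair is not the best one, for the axial carbon C5 meets gauche contacts with ring carbons and axial hydrogens, though it mistook these for milder ones than in a carbocycle, arguing that the bonds at nitrogen are shorter and the lone pair takes the other position, when the shorter bonds in fact make such contacts more severe. It counted that strain as already present at the start, lowering both answers against a plain ring of this size. It then held that leaving the chair demands flattening a stretch of the ring, eclipsing bonds along C2-C7 and C3-C8 or around C6, and judged that nitrogen, with fewer eclipsing contacts and what it took for a softer torsion (probably wrongly, as C-N torsion in a tertiary amine is usually at least as stiff as C-C torsion), brings the barrier below that of a saturated carbocycle if the flattening centres near N1. It gave the benzofuranyl group only a trifling share, as this planar unit stays roughly equatorial or turns isoclinal and can rotate away. For the twist-boat it began from the usual rise above a chair and trimmed it, reasoning that the group on N1 moves to a more open, isoclinal position and releases part of the axial strain. It allowed that the chlorophenyl ring may lose some dispersion contact with the piperidine, offsetting this release a little.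

Barriers are gas-phase electronic energies above the starting form. The neural network potential OrbMol v2 stands in for ωB97M-V/def2-TZVPD throughout; only one starting conformer was followed. The calculated path has a barrier of 10.8 kcal/mol and 5.4 kcal/mol for the reverse step. The end lies 5.4 kcal/mol above the start. The geometry of the ring is read at each point of the path. In the chair the ring's puckering amplitude is 0.55 Å, at the top of the barrier 0.55 Å, in the twist-boat 0.77 Å. The sum of the three bond angles at N1 reads 338° at the top of the barrier, against about 335° in the chair and about 335° in the twist-boat. The forecast now meets the calculation. The forecast of 8.6 kcal/mol for the barrier was 2.2 kcal/mol too low. The guess for end minus start, 4.0 kcal/mol, lay 1.4 kcal/mol too low.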